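In `C/[N+:9]([CH2-:6])=[CH:5]/C#N.C[Se][CH:3]=[CH2:4]>>C[Se][C@H:3]1[C@@H:5](C#N)[N:9](C)[CH2:6][CH2:4]1` the groups on the reacting atoms can be read off directly. In the first molecule, `C/[N+:9]([CH2-:6])=[CH:5]/C#N`, a cyano group sits on C5, a methyl group sits on N9, and C6 is a methylene end that bears the formal negative charge. N9 bears the formal positive charge and is joined to C5 by a double bond and to C6 by a single bond, so C5, N9 and C6 form a chain of three atoms with a substituted carbon at one end and a methylene at the other. In the second molecule, `C[Se][CH:3]=[CH2:4]`, a methylselanyl group sits on C3, and C4 is the terminal methylene of the carbon-carbon double bond. The labels pair the ends: C5-C3 is a new bond and C6-C4 is a new bond, so the carbon bearing the cyano group comes to stand next to the carbon bearing selenium, and the two methylene carbons come to stand next to each other. Two bonds form in the same step, and none breaks. C3-C4 drops to a single bond. N9 ends as a neutral amine nitrogen with three single bonds, to the methyl group, to C5 and to C6, and the formal charges of the first molecule are gone. The cyano group and the methylselanyl group stay on their carbons, and no bond inside either of them changes. The product, `C[Se][C@@H]1CCN(C)[C@@H]1C#N`, is a five-membered ring of four carbons and one nitrogen, with stereocentres at the two carbons that carry those groups. The transition state of this step has the exo shape. How high is its barrier?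

Energies are electronic, at B3LYP-D3(BJ)/def2-SVP; the barrier is counted from the complex of the two partners; each number in a solvent rests on single points at the gas-phase geometries and is set against the gas phase; 0.5 kcal/mol or less counts as about the same. For this step the calculation gives a barrier of 7.0 kcal/mol in the gas phase. The conductor-like model lowers the barrier by 1.3 kcal/mol in acetonitrile and lowers it by 0.6 kcal/mol in toluene. SMD lowers the barrier by 1.6 kcal/mol in acetonitrile and lowers it by 0.6 kcal/mol in toluene. The conductor-like model and SMD lie within 0.5 kcal/mol of each other in the barrier, for each solvent. By charge is meant the IAO charge. The labelled atoms are C3 and C4 of the alkene, C5 and C6 at the two ends of the chain, and N9 at its centre; at them C5-C3 and C6-C4 are new bonds and C3-C4 drops to a single bond. The labelled atoms bear 0.14 e less charge, whatever its sign, at the transition state than at the reactant end of the path. Of every 100 steps computed alike whose labelled atoms bear over 0.10 e less charge, signs aside, at the transition state, acetonitrile in the conductor-like model lowers the barrier in 31, leaves it about the same in 36 and raises it in 33: this step is one of the 31 with the lower barrier; in SMD acetonitrile lowers this step's barrier.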